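Step to keep for later: `C[C:4]1=[CH:6][CH2:7][CH2:1][CH:11]=[C:10]1c1ccccn1.[CH:3]#[CH:13]>>C[c:4]1[cH:6][cH:7][cH:1][cH:11][c:10]1-c1ccccn1.[CH2:3]=[CH2:13]`. As drawn, from left to right, this step is a transfer of two hydrogens from a cyclohexadiene to an alkyne, drawn as one step. The groups at the reacting atoms, as drawn: C7 and C1 are neighbouring methylene carbons in the six-membered ring of the cyclohexadiene, and neither bears a substituent. C7 is joined to C6 and C1 to C11, each of these two being an alkene carbon. The ring double bonds are C4-C6 and C11-C10, linked by the single bond C10-C4. C4 carries a methyl group and C10 a pyridyl group, attached through the pyridine carbon beside the ring nitrogen. These two substituted carbons stand opposite C7 and C1 in the ring. The other molecule is acetylene: C3 and C13 are joined by a triple bond and each bears one hydrogen, with no group on either. The hydrogens that move are H7 on C7 and H1 on C1, H7 to C3 and H1 to C13. H7-C7 and C1-H1 break; H7-C3 and H1-C13 form. C3-C13 drops to a double bond. What is new in the ring product is a benzene ring, in which C7 and C1 each bear one hydrogen and C7-C1 gains double-bond character. The other product is ethylene, with two hydrogens on each of C3 and C13. Barriers from the separated molecules, in electronic energy, in the gas phase, on geometries optimised at B3LYP-D3(BJ)/def2-SVP. 23.4 kcal/mol at B3LYP-D3(BJ)/def2-SVP, 27.1 kcal/mol at B3LYP-D3(BJ)/def2-TZVP: this step's barrier moves by +3.7 kcal/mol between the two. Computed alike, 46 steps of its class show a median move of +3.8 kcal/mol; eight of ten moves range from +3.4 kcal/mol to +4.2 kcal/mol: this step lies inside that span. For a next step of this class computed alike, add the class's median to its barrier at B3LYP-D3(BJ)/def2-SVP and allow 0.4 kcal/mol either way for the barrier at B3LYP-D3(BJ)/def2-TZVP: among the steps counted the allowance covered eight of ten or more. By themselves this step's two barriers differ by 3.7 kcal/mol; adding the median gives 27.2 kcal/mol and leaves 0.1 kcal/mol: within the allowance. The 46 steps counted include this step. This step's barrier is better taken from ωB97M-V/def2-TZVP, which on the same geometries gives 34.3 kcal/mol.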